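Which groups sit on the reacting atoms of `Brc1ccc([C:7]#[N+:5][S-:4])cc1.C[C:6]#[C:3]Br>>C[c:6]1[s:4][n:5][c:7](-c2ccc(Br)cc2)[c:3]1Br`? In `[S-:4][N+:5]#[C:7]c1ccc(Br)cc1` the carbon C7 carries a phenyl ring, and that ring bears a bromine atom opposite the point of attachment. C7 is joined to N5 and N5 to S4, a chain of three atoms with a formal positive charge on N5 and a formal negative charge on S4. S4 is the terminal atom of the chain and carries no substituent. In `C[C:6]#[C:3]Br` the triple bond joins C6, which bears a methyl group, to C3, which bears a bromine atom.

As drawn, from left to right, this step is a 1,3-dipolar cycloaddition of a nitrile sulfide to an alkyne.

Which new bonds does the drawing ask for? Two bonds form, and each joins one molecule to the other. C7-C3 is a new bond between the carbon that holds the bromophenyl group and the carbon of the alkyne that holds bromine. S4-C6 is a new bond between the sulfur end of the chain and the carbon of the alkyne that holds the methyl group.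

Which end of the alkyne goes where? As drawn, C3 goes to the carbon end of the chain and C6 goes to the sulfur end. The drawing therefore places the methyl group beside sulfur, and the ring bromine beside the carbon that holds the bromophenyl group.

What becomes of the multiple bonds? Nothing breaks as drawn. C7-N5 and C3-C6 are triple bonds on the left and ring bonds on the right, and the sulfur-nitrogen link stays in place.

What does the product look like? `C[c:6]1[s:4][n:5][c:7](-c2ccc(Br)cc2)[c:3]1Br` is an isothiazole, a five-membered ring of S4, N5, C7, C3 and C6. Going round the ring, S4 is bonded to N5, N5 to C7, C7 to C3, C3 to C6, and C6 back to S4.

Where have the groups gone? Every substituent keeps its carbon, and only its neighbours are new. The bromophenyl group stays on C7, next to N5. The bromine atom stays on C3, which now stands between C7 and C6. The methyl group stays on C6, next to S4.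

A bond's progress is the share made of its change in Wiberg bond order from end to end of the path; the energies, electronic, in the gas phase, at B3LYP-D3(BJ)/def2-SVP, count from the complex of the two partners. This step's barrier is 17.2 kcal/mol and its reaction energy -73.7 kcal/mol. The saddle point has C7-C3 at 2.38 Å (bond order 0.20) and S4-C6 at 2.72 Å (bond order 0.22).

At the saddle point the two forming bonds have come 18% of their way on the mean; its class, 205 steps computed alike, has a median of 18%, with eight of ten from 16% to 20%: this step lies inside that span. Of these steps the half with a reaction energy of -75.4 kcal/mol or under has its saddle points at a median of 17%, the other half at 19%: in this class the bonds have come less far at the saddle points of the more downhill steps; this step is of the less downhill half. Its class beside two others computed alike, in the order of their median reaction energies; each gives that median and the median of how far the bonds have come at the saddle points: this step's own class, 205 steps: -75.4 kcal/mol, 18%; 90 steps of the kind a Wolff rearrangement: -23.2 kcal/mol, 40%; 58 steps of the kind a 1,5-electrocyclisation of a vinyldiazo compound to a 3H-pyrazole: -2.4 kcal/mol, 41%. In this step's class the bonds have come within 2 points of the class's median in eight of ten or more of the steps: so much to allow for on a next step of the class; less far the more downhill that next step is. This step's reaction energy is better taken from ωB97M-V/def2-TZVP, which on the same geometries gives -83.2 kcal/mol. At ωB97M-V/def2-TZVP the median reaction energy for this step's class would be about -83 kcal/mol in place of -75.4 kcal/mol. At ωB97M-V/def2-TZVP the median reaction energy for the Wolff rearrangement would be about -33 kcal/mol in place of -23.2 kcal/mol. At ωB97M-V/def2-TZVP the median reaction energy for the 1,5-electrocyclisation of a vinyldiazo compound to a 3H-pyrazole would be about -9 kcal/mol in place of -2.4 kcal/mol.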